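Which bonds have to be made and broken, named by atom label, in the step `CCOC(=O)/[CH:8]=[CH:1]/[CH:7]=[CH:3]\[CH:9]=[C:5]=O>>CCOC(=O)[C@@H:8]1[CH:1]=[CH:7][CH:3]=[CH:9][C:5]1=O`?

The step drawn here, read from left to right, is a six-electron ring closure of a dienylketene to a cyclohexa-2,4-dienone.

The one bond to be made is C5-C8, a new carbon-carbon bond, and no bond breaks. The left side holds a single open-chain molecule: an ethyl ester at one end of the chain and a ketene unit, made up of C9, C5 and an oxygen, at the other. The right side also holds a single molecule, a six-membered ring ketone with an ethyl ester group as its one substituent. The new ring runs through C5, C8, C1, C7, C3 and C9. Along this path, C5-C9 drops to a single bond, C1-C8 drops to a single bond and C3-C7 drops to a single bond. C7-C1 rises to a double bond, and C9-C3 rises to a double bond. On the left, C3-C7 is drawn cis, with C1 and C9 on the same side of that double bond. The ester group sits on C8, an alkene carbon on the left and a stereocentre on the right, where it is drawn with one configuration. The oxygen sits on C5, a ketene carbon on the left and the carbonyl carbon of the ring on the right.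

Geometries, harmonic frequencies and energies are all computed at B3LYP-D3(BJ)/def2-SVP in the gas phase; a reaction energy here is the product side's energy less the reactant side's, taken between the reactant and the product, each at its lowest located minimum; the class is one in which one molecule becomes another; each species counts as an ideal gas at 1 atm, 298.15 K. The correction of this step is +3.0 kcal/mol: its reaction energy is -16.6 kcal/mol in electronic energy and -13.6 kcal/mol in free energy. The correction splits into +0.8 kcal/mol from zero-point energy and thermal enthalpy and +2.2 kcal/mol from the entropy term. Leaving the class aside and counting all 14,077 computed steps in which one molecule becomes another, none larger than 26 non-hydrogen atoms, the median correction is 0.0 kcal/mol, four in five from -1.7 kcal/mol to +2.8 kcal/mol; so a step of no known class is estimated by its electronic reaction energy unchanged, with 2.8 kcal/mol as the margin. Set apart as this class, 127 counted steps show a median correction of +3.4 kcal/mol, with +2.6 kcal/mol to +4.3 kcal/mol for four in five; this step's own correction lies inside that range. On a further step of the class the estimate of the reaction energy in free energy is its electronic reaction energy plus 3.4 kcal/mol, give or take 0.9 kcal/mol, as far as that range reaches from the median; neither margin says how accurate a reaction energy is at this level: each measures the spread of the correction. Worked on this step, the rule by the count of molecules keeps -16.6 kcal/mol; computed: -13.6 kcal/mol; 3.0 kcal/mol apart, outside the count's margin of 2.8 kcal/mol. The class's rule, worked likewise: -16.6 kcal/mol plus 3.4 kcal/mol gives -13.2 kcal/mol, 0.4 kcal/mol from the computed -13.6 kcal/mol, inside the class's margin of 0.9 kcal/mol; the nearer estimate is the class's.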